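`C[C@@:3]12C[C@H](C=O)[C@@H:4]([N:5]=[N:8]1)[N:1]=[N:6]2`

A methyl group sits on C3, one hydrogen on C4, and a formyl group on the ring carbon next to C4: `C[C@@:3]12C[C@H](C=O)[C@@H:4]([N:5]=[N:8]1)[N:1]=[N:6]2>>C[C:3]1=[N:8][N:5]=[CH:4][C@@H](C=O)C1.[N:1]#[N:6]`. The step drawn here, read from left to right, is a retro-Diels-Alder loss of dinitrogen from the bridged adduct of an azine and an alkene or allene. On the left stands one molecule, a bridged compound with C3 and C4 as its two bridgehead carbons. Three bridges of two atoms each join these carbons: the nitrogen pair N1 and N6, the nitrogen pair N5 and N8, and a two-carbon bridge made up of a methylene and the carbon bearing the formyl group. Each nitrogen pair is drawn with a nitrogen-nitrogen double bond. On the right stand two molecules. One is dinitrogen, `[N:1]#[N:6]`, made of N1 and N6. The other is `C[C:3]1=[N:8][N:5]=[CH:4][C@@H](C=O)C1`, a single six-membered ring with two adjacent nitrogens. Two bonds break: C3-N6 and N1-C4. These are the two links that tie the N1 and N6 pair to the rest of the reactant. The bond N6-N1 rises to a triple bond. In the ring, C3-N8 rises to a double bond and C4-N5 rises to a double bond. N5-N8 drops to a single bond. In this class one molecule becomes two; both reaction energies are taken between the separate, relaxed molecules of the two sides, the reactant side's energy being taken off the product side's; geometries, harmonic frequencies and energies are all computed at B3LYP-D3(BJ)/def2-SVP in the gas phase. A correction of -3.9 kcal/mol leads from this step's reaction energy of -33.3 kcal/mol in electronic energy to -37.2 kcal/mol with zero-point energy. Every vibration keeps some energy even at absolute zero, its zero-point energy; one molecule ends as two, so some vibrations have turned into free motion, and the product side holds less zero-point energy. Class aside, over 8,144 computed steps in which one molecule becomes two, none larger than 24 non-hydrogen atoms, the corrections have their median at -3.8 kcal/mol; -5.0 kcal/mol to -2.4 kcal/mol holds four in five; where no class is known, take 3.8 kcal/mol off the electronic reaction energy and keep a margin of 1.4 kcal/mol. In this one class 538 steps are counted: median correction -4.1 kcal/mol, four fifths of them between -4.4 kcal/mol and -3.8 kcal/mol; the step told here stands inside that range. With the class known, take 4.1 kcal/mol off a further step's electronic reaction energy to get the one with zero-point energy, with a margin of 0.3 kcal/mol, as far as that range reaches from the median; such a margin covers the correction alone and says nothing of how accurate either reaction energy is. Worked on this step, the rule by the count of molecules gives -37.1 kcal/mol; computed: -37.2 kcal/mol; 0.1 kcal/mol apart, inside the count's margin of 1.4 kcal/mol. With the class known, -33.3 kcal/mol less 4.1 kcal/mol comes to -37.4 kcal/mol, which leaves 0.2 kcal/mol to the computed -37.2 kcal/mol, inside the class's margin of 0.3 kcal/mol; here the coarser rule comes nearer.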